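On seeing `C[N:4](C)/[C:2](O)=[C:7](/N)[C:8]#N`, the forecaster thought of a fragmentation that could only pass through a cramped cyclic arrangement. The drawn structures set the task. The dimethylamino nitrogen N4 is bonded to C2, which also bears the hydroxy group. C2 is doubly bonded to C7, and C7 carries the amino group and the cyano carbon C8. In the products `C[N:4](C)[C:8]#N` and `N[C:7]#[C:2]O`, the cyano group stands on N4 and the two carbons C2 and C7 remain as an alkyne with its hydroxy and amino groups. N4-C8 forms, while C7-C8 breaks and N4-C2 breaks. The reacting atoms N4, C2, C7 and C8 form a ring of four atoms at the transition state.

The forecaster reasoned that a four-centre arrangement of this kind should offer poor orbital overlap, so the barrier should be very high. It reasoned further that the amino substituents and the cyano group should stabilise the starting material through conjugation, and that giving up this arrangement would cost energy. The forecaster judged the products to be of high energy relative to the starting material. The transition state should therefore look like the products, it argued, and should lie late on the path. Both breaking bonds were expected to be considerably stretched there, and the forecaster assumed that they would be elongated to about the same degree.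

The geometry of the saddle point comes before any energy. The optimised structure is a genuine saddle point with a single imaginary frequency of 190i cm-1. For the bond between the cyano carbon and the alkene carbon, the path starts with C7-C8 measuring 1.43 Å at the reactant end of the path, and the saddle point has C7-C8 measuring 1.58 Å at the transition state. For this distance, the forecast of 2.05 Å for C7-C8 came out 0.47 Å too long. The bond from the dimethylamino nitrogen to the hydroxy-bearing carbon begins with N4-C2 measuring 1.39 Å at the reactant end of the path. At the top of the path the calculation finds N4-C2 measuring 2.40 Å at the transition state. The forecast of 2.00 Å for N4-C2 came out 0.40 Å too short. The new bond shows N4-C8 measuring 1.47 Å, against N4-C8 measuring 1.33 Å at the product end of the path. The motion along the imaginary mode can be divided among the three bonds: N4-C2 makes up 88% of the stretching of the three forming and breaking bonds in the imaginary mode, whereas C7-C8 makes up 10% of the stretching of the three forming and breaking bonds in the imaginary mode.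

How far each bond has come is a question for the bond orders. Here by bond order is meant the Wiberg bond order in the IAO basis, by charge the IAO charge, at B3LYP-D3(BJ)/def2-SVP. On this scale N4-C2 stands at 82% of its change in bond order at the transition state, and N4-C8 stands at 72% of its change in bond order. For the remaining bond, C7-C8 stands at 29% of its change in bond order. The two breaking bonds can be set side by side: the bond order of N4-C2 at the transition state, 0.21, is smaller than that of C7-C8, 0.79. As to the sequence, along the path C7-C8 lags behind N4-C2, and along the path C7-C8 lags behind N4-C8. The alkene bond that becomes the alkyne has a bond order of 1.59 for C2-C7 at the transition state. Over the whole event the three forming and breaking bonds have made 61% of their change in bond order on average, and the structure has a synchronicity of 0.74 at the transition state. Concerning the place of the saddle point on the path, the blind forecast that the transition state would be late holds: the saddle point is late.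

The energies remain. For them the level is ωB97M-V/def2-TZVP//B3LYP-D3(BJ)/def2-SVP in the gas phase and the energies are given in electronic energy, unless something else is named; a barrier is counted from the minimum at the reactant end of the path. Between the ends of the path the calculation gives a 51.4 kcal/mol reaction energy in electronic energy between the minima at the two ends of the path at ωB97M-V/def2-TZVP//B3LYP-D3(BJ)/def2-SVP in the gas phase. The climb to the four-membered saddle point comes out as a 93.9 kcal/mol barrier in electronic energy above the minimum at the reactant end of the path at ωB97M-V/def2-TZVP//B3LYP-D3(BJ)/def2-SVP in the gas phase. On the height of that climb, the blind forecast of 70.0 kcal/mol for the barrier in electronic energy above the minimum at the reactant end of the path at ωB97M-V/def2-TZVP//B3LYP-D3(BJ)/def2-SVP in the gas phase came out 23.9 kcal/mol too low.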